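Let us put the reaction on the board, `C/[CH:6]=[CH:5]/[CH:9]=[CH2:3].C[C:2](C=O)=[CH2:8]>>C[C@@H:6]1[CH:5]=[CH:9][CH2:3][CH2:8][C@:2]1(C)C=O`, and read off what sits on the reacting atoms. C6 carries a methyl group and C3 is a bare methylene end, with only hydrogen on C5 and C9 between them. On the other partner, C2 carries a methyl group and a formyl group, while C8 is a bare methylene end.

As drawn, from left to right, this step is a Diels-Alder reaction.

Two bonds form, C3-C8 and C6-C2, and a six-membered ring closes in the product. C5-C6 drops to a single bond, C9-C5 rises to a double bond, C3-C9 drops to a single bond and C8-C2 drops to a single bond. The saddle point we follow is endo, with the formyl group s-cis to the C8-C2 double bond, and its reacting atoms form a ring of six atoms.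

From these structures the forecaster reasoned that the formyl group on C2 and the methyl group on C6 would make the two partners a good electronic match. The forecaster expected the new bond between C6 and the fully substituted C2 to put the barrier somewhat above that of an unsubstituted pair. The forecaster reasoned that turning two pi bonds into two sigma bonds would release energy strongly. It thought that lost conjugation at the formyl group and the new quaternary centre would trim that release somewhat.

So how high is the climb? The level is ωB97M-V/def2-TZVP//B3LYP-D3(BJ)/def2-SVP in the gas phase, the energies are given in electronic energy and a barrier is counted from the separated molecules, unless something else is named. The calculation gives a 19.1 kcal/mol barrier in electronic energy above the separated molecules at ωB97M-V/def2-TZVP//B3LYP-D3(BJ)/def2-SVP in the gas phase. The blind forecast of 22.0 kcal/mol for the barrier in electronic energy above the separated molecules at ωB97M-V/def2-TZVP//B3LYP-D3(BJ)/def2-SVP in the gas phase came out 2.9 kcal/mol too high.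

What does this one saddle point look like in other kinds of energy? Our next line on the board is a 21.0 kcal/mol barrier in electronic energy with zero-point energy above the separated molecules at ωB97M-V/def2-TZVP//B3LYP-D3(BJ)/def2-SVP in the gas phase. Then comes a 20.1 kcal/mol barrier in enthalpy above the separated molecules at ωB97M-V/def2-TZVP//B3LYP-D3(BJ)/def2-SVP in the gas phase. The line beneath it has a 34.2 kcal/mol barrier in free energy (harmonic, 1 atm) above the separated molecules at ωB97M-V/def2-TZVP//B3LYP-D3(BJ)/def2-SVP in the gas phase. The treatment of low modes brings a 34.6 kcal/mol barrier in free energy (low modes after Grimme, 1 atm) above the separated molecules at ωB97M-V/def2-TZVP//B3LYP-D3(BJ)/def2-SVP in the gas phase. The standard state of a dissolved species is the reference concentration at which its free energy is quoted, by convention unit molarity. On that footing we write a 32.3 kcal/mol barrier in free energy (harmonic, 1 M) above the separated molecules at ωB97M-V/def2-TZVP//B3LYP-D3(BJ)/def2-SVP in the gas phase, and beside it a 32.7 kcal/mol barrier in free energy (low modes after Grimme, 1 M) above the separated molecules at ωB97M-V/def2-TZVP//B3LYP-D3(BJ)/def2-SVP in the gas phase.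

Now we turn to the level of theory. One set of structures, the saddle point and the minima on both sides as optimised at B3LYP-D3(BJ)/def2-SVP, gives a barrier in electronic energy above the separated molecules in the gas phase of 11.5 kcal/mol at B3LYP-D3(BJ)/def2-SVP, 11.1 kcal/mol at B3LYP-D3(BJ)/6-31G(d), 15.6 kcal/mol at B3LYP-D3(BJ)/def2-TZVP, 14.3 kcal/mol at M06-2X/6-31G(d) and 19.1 kcal/mol at ωB97M-V/def2-TZVP. Against the geometry's own level, from B3LYP-D3(BJ)/def2-SVP to B3LYP-D3(BJ)/6-31G(d)//B3LYP-D3(BJ)/def2-SVP the barrier, counted from the separated molecules, moves by 0.4 kcal/mol: the two values count as about the same; both barriers are in electronic energy in the gas phase. On the same footing, from B3LYP-D3(BJ)/def2-SVP to B3LYP-D3(BJ)/def2-TZVP//B3LYP-D3(BJ)/def2-SVP the barrier, counted from the separated molecules, rises by 4.1 kcal/mol; both barriers are in electronic energy in the gas phase. The remaining entry is this: from B3LYP-D3(BJ)/def2-SVP to M06-2X/6-31G(d)//B3LYP-D3(BJ)/def2-SVP the barrier, counted from the separated molecules, rises by 2.8 kcal/mol; both barriers are in electronic energy in the gas phase.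

Solvent comes last. The barrier, counted from the separated molecules, moves by 0.7 kcal/mol on the way from the gas phase into a conductor-like polarizable continuum model of acetonitrile, at B3LYP-D3(BJ)/def2-SVP, in electronic energy: the two values count as about the same, and the barrier, counted from the separated molecules, moves by 0.6 kcal/mol on the way from the gas phase into the SMD (solvation model based on density) continuum model of acetonitrile, at B3LYP-D3(BJ)/def2-SVP, in electronic energy: the two values count as about the same. For the other solvent, the barrier, counted from the separated molecules, moves by 0.3 kcal/mol on the way from the gas phase into a conductor-like polarizable continuum model of toluene, at B3LYP-D3(BJ)/def2-SVP, in electronic energy: the two values count as about the same, and the barrier, counted from the separated molecules, moves by 0.1 kcal/mol on the way from the gas phase into the SMD (solvation model based on density) continuum model of toluene, at B3LYP-D3(BJ)/def2-SVP, in electronic energy: the two values count as about the same.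

Where does the step lead? The path ends with a reaction energy that comes to -35.8 kcal/mol in electronic energy between the minima at the two ends of the path at ωB97M-V/def2-TZVP//B3LYP-D3(BJ)/def2-SVP in the gas phase. We also write a reaction energy that comes to -31.8 kcal/mol in electronic energy between the minima at the two ends of the path at B3LYP-D3(BJ)/def2-SVP in the gas phase. The calculation adds a reaction energy that comes to -40.0 kcal/mol in electronic energy between the separate, relaxed molecules of the two sides at ωB97M-V/def2-TZVP//B3LYP-D3(BJ)/def2-SVP in the gas phase. The blind forecast of -38.0 kcal/mol for the reaction energy in electronic energy between the separate, relaxed molecules of the two sides at ωB97M-V/def2-TZVP//B3LYP-D3(BJ)/def2-SVP in the gas phase came out 2.0 kcal/mol too high, which counts as a hit.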